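`C/[C:5](C1OCCO1)=[S+:6]\[O-:8].FC(F)(F)[C:4]#[CH:3]`

Look at the ring of five atoms in which the bonds change: C5, S6 and O8 from one molecule, C3 and C4 from the other. One molecule is `C/[C:5](C1OCCO1)=[S+:6]\[O-:8]`. C5 carries a methyl group and a ring with two oxygen atoms, and it is double-bonded to S6, which carries O8. The formal charges are positive on sulfur and negative on oxygen. The other molecule is `FC(F)(F)[C:4]#[CH:3]`. C3 is the end with the hydrogen, and C4 bears the trifluoromethyl group.

What has to happen? Two new bonds must form, one from C5 and one from O8, each to an end of the triple bond. C5-S6 drops to a single bond. In both products S6 stays bound to C5 and to O8, and a double bond joins C3 and C4. The triple bond has two different ends, so there are two ways to pair them up, and that is your fork.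

The substituted carbon at oxygen path is `C/[C:5](C1OCCO1)=[S+:6]\[O-:8].FC(F)(F)[C:4]#[CH:3]>>C[C@@:5]1(C2OCCO2)[S:6][O:8][C:4](C(F)(F)F)=[CH:3]1`. Here O8-C4 forms and C5-C3 forms. The substituted carbon at carbon path is `C/[C:5](C1OCCO1)=[S+:6]\[O-:8].FC(F)(F)[C:4]#[CH:3]>>C[C@@:5]1(C2OCCO2)[S:6][O:8][CH:3]=[C:4]1C(F)(F)F`. Here C5-C4 forms and O8-C3 forms. So you have the same two molecules and two different products. What do you want to ask? How long are the new bonds at each transition state? How high is each barrier? Does either path stand apart from the other?

Take the pairing of O8 with C4. The optimised structure has C5-C3 at 2.21 Å and O8-C4 at 2.12 Å at the transition state of the substituted carbon at oxygen path. Now swap the ends of the triple bond, and the calculation has C5-C4 at 2.36 Å and O8-C3 at 2.01 Å at the transition state of the substituted carbon at carbon path.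

How high must the molecules go to reach these structures? Here you need energies. The level is ωB97M-V/def2-TZVP//B3LYP-D3(BJ)/def2-SVP in the gas phase and the energies are given in electronic energy, unless something else is named; a barrier is counted from the separated molecules. For the two saddle points, the barrier in electronic energy above the separated molecules at ωB97M-V/def2-TZVP//B3LYP-D3(BJ)/def2-SVP in the gas phase on the substituted carbon at oxygen path, 20.6 kcal/mol, and that on the substituted carbon at carbon path, 19.8 kcal/mol, are about the same. Is there a gap to speak of? The barrier in electronic energy above the separated molecules at ωB97M-V/def2-TZVP//B3LYP-D3(BJ)/def2-SVP in the gas phase of the substituted carbon at carbon path and that of the substituted carbon at oxygen path lie 0.8 kcal/mol apart, which counts as about the same. And the verdict? The substituted carbon at carbon path and the substituted carbon at oxygen path lie too close to name a winner.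

Where, then, do the two transition states differ? Before you look at progress and charges, one convention: charges are IAO charges and bond orders are Wiberg bond orders in the IAO basis, at B3LYP-D3(BJ)/def2-SVP. How far has each path come? The transition state is early in both paths. And how do the two new bonds of the second path stand against each other? At the transition state of the substituted carbon at carbon path, O8-C3 and C5-C4 are about equally far along.

Now look at the two carbons of the triple bond. One path has C3 with a charge of -0.21 e at the transition state of the substituted carbon at oxygen path and C4 with a charge of -0.03 e. The other has C4 with a charge of -0.18 e at the transition state of the substituted carbon at carbon path and C3 with a charge of -0.06 e. What about the other end of the ring? The two paths are about the same in the charge on C5 and the charge on O8, all at the transition state.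

And the products? The reaction energy in electronic energy between the separate, relaxed molecules of the two sides at ωB97M-V/def2-TZVP//B3LYP-D3(BJ)/def2-SVP in the gas phase on the substituted carbon at oxygen path, -56.9 kcal/mol, is higher than that on the substituted carbon at carbon path, -60.2 kcal/mol. One more pair of barriers remains for you to read: the barrier in electronic energy above the separated molecules at B3LYP-D3(BJ)/def2-SVP in the gas phase on the substituted carbon at oxygen path, 10.7 kcal/mol, is higher than that on the substituted carbon at carbon path, 8.7 kcal/mol.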